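Which bonds are made and which bonds change in the step `COC(=O)[C:8](C#N)=[N+:9]=[N-:1].CC[C:3](C)=[S:7]>>CC[C@:3]1(C)[N:1]=[N:9][C@:8](C#N)(C(=O)OC)[S:7]1`?

The step drawn here, read from left to right, is a 1,3-dipolar cycloaddition of a diazo compound to a thiocarbonyl group.

C8-S7 and N1-C3 are the two bonds that have to be made, and the drawing marks none as broken outright. C8-N9 drops to a single bond, and S7-C3 drops to a single bond. In the diazo compound, C8 carries a cyano group and a methyl ester group and is double-bonded to N9. N9 bears the formal positive charge, and N1, at the end of the chain, bears the formal negative charge. In the thiocarbonyl compound, C3 carries a methyl group and an ethyl group and is double-bonded to S7. The new bond C8-S7 joins the diazo carbon to the sulfur, and the new bond N1-C3 joins the terminal nitrogen to the thiocarbonyl carbon. The product contains a five-membered ring of S7, C3, N1, N9 and C8, and it bears no formal charges. C3 there holds S7, N1, the methyl group and the ethyl group. C8 holds S7, N9, the cyano group and the ester group. Both carbons are drawn as stereocentres.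

Barriers are heights above the separated molecules; the level is B3LYP-D3(BJ)/def2-SVP throughout, and the kind of energy is electronic; every structure stays as optimised in the gas phase; a solvent model changes the energy alone. This step's barrier is 7.7 kcal/mol in the gas phase and 9.6 kcal/mol in a conductor-like polarizable continuum model of toluene, and the shift is +1.9 kcal/mol. Across the 46 steps counted in this class, the shift of the barrier has +0.9 kcal/mol as its median and +0.4 kcal/mol to +1.4 kcal/mol as the span of eight in ten; this step is one of the counted; it lies above that span. Where a further step of this class comes in, the barrier in the gas phase plus 0.9 kcal/mol serves as the estimate of the one in the conductor-like model of toluene; that estimate has a margin of 0.5 kcal/mol, the farthest that the span runs from its median; no error of a continuum model is in that margin, only the spread of the shift; with 0.5 kcal/mol of margin on 0.9 kcal/mol, eight cases of ten share the sign of the shift, while its size runs from +0.4 kcal/mol to +1.4 kcal/mol. Worked through for this step, 7.7 kcal/mol plus 0.9 kcal/mol equals 8.6 kcal/mol, beside 9.6 kcal/mol computed in the conductor-like model of toluene; the gap, 1.0 kcal/mol, lies outside the margin; the barrier in the gas phase, left as it is, lies 1.9 kcal/mol from the value computed in the conductor-like model of toluene.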